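The question is how high the barrier of the step `C=C[N:8]=[N+:4]=[N-:1].CC[C:7](C)=[CH2:3]>>C=C[N:8]1[N:4]=[N:1][C@:7](C)(CC)[CH2:3]1` is, and how far that barrier differs from one surrounding to the next.

The ring of atoms in which the bonds change has five members at the saddle point: N8, N4 and N1 of the azide chain, then C7 and C3 of the alkene. In the azide `C=C[N:8]=[N+:4]=[N-:1]`, N8 carries the vinyl group and is drawn with a double bond to N4, which bears the formal positive charge; N4 is drawn with a double bond to the terminal nitrogen N1, which bears the formal negative charge. In the alkene `[CH2:3]=[C:7](C)CC`, C3 is a methylene end and C7 carries a methyl and an ethyl group, with C3-C7 as the double bond. The two ends of the azide chain are paired with the two ends of the alkene: N8 with C3, and N1 with C7. So N8-C3 forms and N1-C7 forms, two new bonds in the same step. N8-N4 drops to a single bond, and C3-C7 drops to a single bond. N4-N1 is drawn with a double bond in the azide and in the product alike. No bond breaks: the azide chain and the alkene stay whole, and their ends are joined.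

Read around the product `C=C[N:8]1[CH2:3][C@@:7](C)(CC)[N:1]=[N:4]1`, the ring runs N8, N4, N1, C7, C3 and back to N8. The vinyl group stays on N8, and the formal charges of the azide are gone. C7 now bears four different groups, N1, C3, the methyl and the ethyl group, and is drawn as a stereocentre. What remains is a number for this one step.

No structure was relaxed in a solvent: each number there rests on single points at the gas-phase geometries and is set against the gas phase; energies are electronic, at B3LYP-D3(BJ)/def2-SVP, the barrier counted from the complex of the two partners; 0.5 kcal/mol or less counts as about the same. The calculation gives a barrier of 19.5 kcal/mol in the gas phase. For acetonitrile, the conductor-like model raises the barrier by 0.2 kcal/mol; SMD lowers it by 0.4 kcal/mol: both count as about the same as in the gas phase. For toluene, the conductor-like model raises the barrier by 0.2 kcal/mol; SMD lowers it by 0.7 kcal/mol: the first counts as about the same as in the gas phase. In the conductor-like model the barrier comes out about the same in acetonitrile and in toluene: 0.0 kcal/mol apart. The charges are IAO charges. The labelled atoms are the azide nitrogens N8, N4 and N1 and the alkene carbons C3 and C7; at them N8-C3 and N1-C7 form, N8-N4 and C3-C7 each drop to a single bond, and N4-N1 is the remaining bond of the ring, drawn double on both sides. The labelled atoms bear 0.33 e less charge, whatever its sign, at the transition state than at the reactant end of the path. In every 100 steps computed alike whose labelled atoms bear over 0.10 e less charge, signs aside, at the transition state, acetonitrile in the conductor-like model lowers the barrier in 31, raises it in 33 and leaves it about the same in 36: this step belongs to the 36 with about the same barrier; in SMD acetonitrile leaves this step's barrier about the same.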